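`[CoH:4]<-1(<-[C-]#[O+])(<-[P:1](c2ccccc2)(c2ccccc2)c2ccccc2)(<-[CH2:3]=[CH:2]1COc1ccc(C)cc1C(c1cnccc1)=O)<-[C-]#[O+]`

A: The organic partner is an allyl aryl ether, held side-on on cobalt Co4 through its alkene C2-C3, and this alkene complex of a cobalt hydride is the starting form: `[CoH:4]<-1(<-[C-]#[O+])(<-[P:1](c2ccccc2)(c2ccccc2)c2ccccc2)(<-[CH2:3]=[CH:2]1COc1ccc(C)cc1C(c1cnccc1)=O)<-[C-]#[O+]>>[Co:4](<-[P:1](c1ccccc1)(c1ccccc1)c1ccccc1)([CH2:3][CH2:2]COc1c(C(=O)c2cnccc2)cc(cc1)C)(<-[C-]#[O+])<-[C-]#[O+]`

B: C2 carries the aryloxymethyl group, whose benzene ring bears a methyl group and a pyridyl ketone, while C3 is the bare methylene end of the alkene. What happens here is a hydride shift from cobalt to the inner carbon of a bound alkene.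

A: What else sits on the metal?

B: Beside the alkene and H4, in the starting complex Co4 holds triphenylphosphine and two carbon monoxide ligands.

A: And how do those neighbours stand around cobalt?

B: On Co4, P1 starts beside H4, and at the end it still stands beside H4. The alkene starts lined up with the bond from Co4 to H4.

A: Give me the method first.

B: The origin of both energies and geometries is a neural network potential, OrbMol v2; OrbMol v2 aims to copy ωB97M-V/def2-TZVPD, and a small network taught at this level on like steps corrected energies and geometries alike. The complex was computed as a singlet at all three points.

A: The forecaster had the structures, the type of step, the method and a remark on the start, and no number. The forecaster judged that the step needed little reorganisation, with C3 staying on cobalt and turning into a true alkyl carbon. It reasoned that cobalt hydrides of this type hold their hydrogen weakly, and it expected a low barrier. It weighed the phosphine as a donor that made H4 more hydridic and yet crowded the path. It took the carbonyls as drawing density from cobalt and keeping the alkene electrophilic, which helped the transfer. It expected the aryloxymethyl group on C2 to add some steric cost and a modest polar benefit, and the distant pyridyl ketone to do little. It reasoned that the metal lost its full electron count in the product, that a beta agostic contact from the new C2-H4 bond would recover much of that loss, and that the step would run slightly downhill. It placed the saddle point early to central, with Co4-H4 stretched only slightly and C2-H4 still long.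

B: Now the calculation. The scale is gas-phase electronic energy, from the starting form. The step takes a climb of 2.7 kcal/mol to the saddle point. The barrier rests on one starting conformer. On the barrier the forecaster said 9.0 kcal/mol, which is 6.3 kcal/mol too high.

A: Where does the finish lie?

B: The step ends 6.4 kcal/mol below its start. The guess for end minus start, -3.0 kcal/mol, lay 3.4 kcal/mol too high. That leaves a barrier that comes to 9.1 kcal/mol for the way back.

A: Start with the hold of cobalt on the hydrogen.

B: Co4-H4 goes from 1.48 Å through 1.50 Å at the top to 1.81 Å. On Co4-H4 at the saddle point the forecaster named 1.54 Å, which is 0.04 Å too long.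

A: Now the incoming contact.

B: At the top C2-H4 is 1.62 Å, at the finish 1.16 Å. On C2-H4 in the transition structure the forecaster named 1.70 Å, which is 0.08 Å too long.

A: What of the carbons on the metal?

B: Co4-C2 runs from 2.21 Å at the outset to 2.12 Å at the top and to 2.24 Å at the finish. Co4-C3 is 2.07 Å at the top and 1.95 Å at the finish. At the top C2-C3 comes to 1.40 Å; it is 1.36 Å at the outset and 1.50 Å at the finish.

A: And the shape of the top?

B: The angle C3-Co4-H4 is 88° at the top. The angle Co4-H4-C2 measures 86° at the top.

A: The phosphine?

B: Co4-P1 moves from 2.17 Å at the outset to 2.20 Å at the top and to 2.19 Å at the finish.

A: What does the finish look like around cobalt?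

B: C2-H4 forms, and Co4-H4 and Co4-C2 pass into an agostic contact. At the end H4 and C2 are held by Co4 in an agostic contact, which the drawing does not show.

A: How firm are the energies?

B: Electronic energies contain no zero-point energy, while a hydrogen moves in this step. In one direction, forward or back, the barrier lies near the error of the method.

A: And other arrangements around cobalt?

B: Forms with the ligands rearranged were not computed.

A: The ketone and the pyridine ring?

B: No other reactive group of the molecule was examined.

A: What lies around this step in the cycle?

B: Just this step of the cycle was calculated. The calculation did not choose which carbon ends on cobalt; the drawing set it.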